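`C[Si](C)(C)[C:5]1=[C:9](C(F)(F)F)[O:7][C:4](=[O:3])[C:2]1=O>>C[Si](C)(C)[C:5]([C:9](C(F)(F)F)=[O:7])=[C:2]=O.[C-:4]#[O+:3]`

`CC[C:5]1=[C:9](C(F)(F)F)[O:7][C:4](=[O:3])[C:2]1=[O:1]>>CC[C:5]([C:9](C(F)(F)F)=[O:7])=[C:2]=[O:1].[C-:4]#[O+:3]`

The pair shown is made of two reactions of a single class: each time, from left to right as drawn, a loss of carbon monoxide from a furan-2,3-dione to an alpha-oxoketene.

In the trimethylsilyl member and the ethyl member alike, the left-hand side is one molecule: a five-membered ring of C5, C9, O7, C4 and C2, with a trifluoromethyl group on C9 and a carbonyl oxygen on each of C2 and C4, the one on C4 being O3. The right-hand side of each reaction holds two molecules: carbon monoxide, made of C4 and O3, and an open-chain alpha-oxoketene. In that chain C5 stands between C2 and C9, C2 carries the ketene oxygen, and C9 carries O7 and the trifluoromethyl group.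

Two bonds of the ring are gone on the right-hand side: O7-C4 and C4-C2 break. O7-C9 rises to a double bond, and so does C2-C5. C5-C9 drops to a single bond. C4-O3, drawn double on the left-hand side, is the triple bond of carbon monoxide on the right-hand side.

The one group that is changed stands on C5: a trimethylsilyl group, joined through silicon, in the trimethylsilyl member, and an ethyl group, joined through its methylene carbon, in the ethyl member. On both sides of each reaction it sits on C5, an atom whose bonds to C2 and C9 change. C5 is next to C2, the atom that loses C4. On the right-hand side the group stands on the ketene chain, and carbon monoxide has no bond to it.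

What is compared throughout is the electronic reaction energy in the gas phase; lower means further towards the negative; at 1.0 kcal/mol or less apart, two reaction energies are too close to call; the structures of reactants and products were optimised once, at B3LYP-D3(BJ)/def2-SVP, and both levels use them; for both members the reaction energy is taken between the separate, relaxed molecules of the two sides, right-hand side less left-hand side.

The trimethylsilyl member's reaction energy at M06-2X/def2-TZVP amounts to 2.3 kcal/mol, the ethyl member's to 11.2 kcal/mol; the difference comes to 8.9 kcal/mol, and the lower value belongs to the trimethylsilyl member.

The reaction energies at ωB97M-V/def2-TZVP are 3.1 kcal/mol (the trimethylsilyl member) and 11.7 kcal/mol (the ethyl member); the difference comes to 8.6 kcal/mol, and the lower value belongs to the trimethylsilyl member.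

Subtracting the trimethylsilyl member's reaction energy from the ethyl member's gives the energy of a formal exchange: the ethyl member's reaction forwards, the trimethylsilyl member's backwards.

The shifts from M06-2X/def2-TZVP to ωB97M-V/def2-TZVP are +0.8 kcal/mol (the trimethylsilyl member) and +0.5 kcal/mol (the ethyl member): the difference goes from +8.9 kcal/mol to +8.6 kcal/mol, a change of 0.3 kcal/mol.

Within the class (391 counted pairs from 284 reactions), the median shift of a reaction energy is 0.7 kcal/mol in size, the median change of a difference 0.2 kcal/mol; eight in ten differences change by 0.8 kcal/mol or less; a lower member is named at M06-2X/def2-TZVP in 229 pairs; at ωB97M-V/def2-TZVP that member stays lower in 212, gives way in none, and the call is too close in 17; this pair is one of the pairs counted for the class.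

For one more pair from the class, no correction is applied: the difference at M06-2X/def2-TZVP is taken over at ωB97M-V/def2-TZVP, and eight times out of ten that misses by 0.8 kcal/mol or less; the lower member stays the lower in 212 of 229 pairs that can be ranked; one reaction energy alone shifts by 0.7 kcal/mol in the median, at least double the 0.2 kcal/mol of a difference; the accuracy of either level is not what these counts test.

The rule, applied to this pair, misses by 0.3 kcal/mol, within the 0.8 kcal/mol allowed; the trimethylsilyl member stays the lower member, at M06-2X/def2-TZVP and at ωB97M-V/def2-TZVP.

How often such an estimate holds was counted on some computed cases of the class; for further cases it may hold less often.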